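How far off was a forecast made from the bare structures for this step, and in which direction?

Start with what the forecaster could see. It had no number of the calculation. It had the two structures, the bonds that change, the level, the medium and the question asked.

The step drawn here, read from left to right, is a [2+2] cycloaddition of two ketenes to a 4-alkylidene beta-lactone (the diketene type).

Partner A is `CC[CH:1]=[C:7]=O`, which bears C1 and C7, and partner B is `[O:4]=[C:8]=CC(F)(F)F`, which bears O4 and C8.

Read the drawing slowly with me. C1 carries the ethyl group, and C7 is its neighbour in partner A. The trifluoromethyl group stands on the carbon next to C8 in partner B. The product is a four-membered ring that holds one oxygen. C1-C8 forms and C7-O4 forms. C1-C7 drops to a single bond, and C8-O4 drops to a single bond.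

Now the reasoning from those structures. The forecaster reasoned that C1 would be the nucleophilic end of partner A. It reasoned that the ethyl group would make C1 richer in electrons. The forecaster judged C8 to be the electrophilic site of partner B, and it argued that the trifluoromethyl group would sharpen that character. It thought that the same group would steady the negative charge growing on O4. The forecaster concluded that C1-C8 should lead and that C7-O4 should close the ring behind it. At the transition state it expected C1-C8 to be partly made and C7-O4 to stay long, since that bond should close only once charge had built up. The forecaster argued that the two partners would be electronically matched, and it concluded that the barrier should stay below that of plain ketene dimerizing. It guessed one figure for that barrier. The forecaster concluded that the transition state should be early, with one bond partly made, the other hardly begun and an exothermic ring formation behind it.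

Now to the calculation, taking the energy of the saddle point to begin with. What follows is enthalpy at B3LYP-D3(BJ)/def2-SVP in the gas phase wherever nothing else is named, with each barrier counted from the separated molecules. The same structures can be scored in several ways. One scoring gives a barrier in enthalpy above the separated molecules at B3LYP/6-31G(d)//B3LYP-D3(BJ)/def2-SVP in the gas phase that comes to 19.1 kcal/mol. Another gives a barrier in enthalpy above the separated molecules at M06-2X/6-311+G(d,p)//B3LYP-D3(BJ)/def2-SVP in the gas phase that comes to 14.0 kcal/mol. A third gives a barrier in enthalpy above the separated molecules at ωB97M-V/def2-TZVP//B3LYP-D3(BJ)/def2-SVP in the gas phase that comes to 14.5 kcal/mol. The main figure is a barrier in enthalpy above the separated molecules at B3LYP-D3(BJ)/def2-SVP in the gas phase that comes to 14.1 kcal/mol. The blind forecast of 17.0 kcal/mol for the barrier in enthalpy above the separated molecules at B3LYP-D3(BJ)/def2-SVP in the gas phase was 2.9 kcal/mol too high.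

For the whole step, the calculation has a -26.7 kcal/mol reaction energy in enthalpy between the separate, relaxed molecules of the two sides at B3LYP-D3(BJ)/def2-SVP in the gas phase.

Let us take the geometry next. On the carbon-carbon side, the path ends with C1-C8 at 1.51 Å at the product end of the path and passes through C1-C8 at 1.72 Å at the transition state. The forecast of 1.95 Å for C1-C8 was 0.23 Å too long.

On the carbon-oxygen side the pair of distances is C7-O4 at 1.40 Å at the product end of the path and C7-O4 at 2.40 Å at the transition state. The forecast of 2.30 Å for C7-O4 was 0.10 Å too short, which counts as a hit.

Distances are one view of the saddle point, and electrons are another. The bond orders are of Wiberg's kind, in the IAO basis and the charges are IAO charges. The optimised structure has C1-C8 with a bond order of 0.64 at the transition state and C7-O4 with a bond order of 0.12. The remaining pair of changing bonds stands at C1-C7 with a bond order of 1.23 and C8-O4 with a bond order of 1.55.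

On partner B, the oxygen has O4 with a charge of -0.23 e at the reactant end of the path and O4 with a charge of -0.50 e at the transition state. On partner A, the pair to read is C1 with a charge of -0.37 e at the reactant end of the path and C1 with a charge of -0.22 e at the transition state. For the molecule as a whole, partner A has given up 0.53 e of charge at the transition state. As for the frontier orbitals, the gap from the HOMO of partner B to the LUMO of partner A at B3LYP-D3(BJ)/def2-SVP, 6.6 eV, is larger than the gap from the HOMO of partner A to the LUMO of partner B at B3LYP-D3(BJ)/def2-SVP, 4.2 eV.

How far have the two new bonds come at the saddle point? C1-C8 has made 65% of its change in bond order at the transition state, and C7-O4 has made 12% of its change in bond order. The two forming bonds have made 39% of their change in bond order on average. The blind forecast that the transition state would be early holds: the transition state is early.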